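`CC[S@@H+:7][Si-:8](c1cccnc1)c1cccnc1`

An ethyl group sits on S7, joined through its methylene carbon, and two pyridine rings sit on Si8. The reaction as drawn is `CC[S@@H+:7][Si-:8](c1cccnc1)c1cccnc1>>CC[S:7][SiH:8](c1cccnc1)c1cccnc1`. As drawn, from left to right, this step is a shift of a hydrogen from sulfur to silicon in the Lewis adduct of a silylene with a single thiol molecule, the second half of the insertion into the S-H bond, computed in the gas phase.

On the left stands a single molecule in which S7 has three partners: the ethyl group, H7 and Si8. S7 bears a formal plus charge. Its neighbour Si8 bears a formal minus charge and also has three partners: S7 and one carbon from each pyridine ring. Each ring has six atoms, one of them nitrogen, and one ring carbon stands between the nitrogen and the carbon bonded to Si8. The two rings are drawn alike.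

The S7-H7 bond breaks and the Si8-H7 bond forms, in the same step: H7 passes from S7 to Si8. On the right stands a neutral molecule with no formal charge on any atom. S7 now has two partners, the ethyl group and Si8. Si8 now has four partners: the former H7, S7 and the two pyridine rings.

Barriers are heights above the reactant at its lowest located minimum; the level is B3LYP-D3(BJ)/def2-SVP throughout, and the kind of energy is electronic; every structure stays as optimised in the gas phase; a solvent model changes the energy alone. This step's barrier stands at 14.9 kcal/mol in the gas phase and at 16.8 kcal/mol in a conductor-like polarizable continuum model of toluene; the shift with the change of medium is +1.9 kcal/mol. Across the 141 steps counted in this class, the barrier shifts by a median of +2.0 kcal/mol, in eight of ten steps by +1.5 kcal/mol to +2.4 kcal/mol; this step, itself counted, lies within that span. With a further step of the class in view, add 2.0 kcal/mol to the value in the gas phase, and the result estimates that step's barrier in the conductor-like model of toluene, in most cases within 0.5 kcal/mol (so far does the span reach from its median); the margin is on the shift alone, not on how true the continuum model is. This step's barrier by the rule is 14.9 kcal/mol plus 2.0 kcal/mol, which is 16.9 kcal/mol; the calculation in the conductor-like model of toluene gives 16.8 kcal/mol, and that leaves 0.1 kcal/mol, inside the margin; had nothing been added, 1.9 kcal/mol would lie between the two.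

How often such an estimate holds was counted on some computed cases of the class; for further cases it may hold less often.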